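Put the two molecules on the board: `CCC[C@@:1]1(C)[CH2:6][C:7](=O)[O:2]1` and `C[C@:1]1(c2c(F)c(F)c(F)c(F)c2F)[CH2:6][C:7](=O)[O:2]1`. Each is a four-membered ring with a carbonyl group in it. What do you see on the ring carbon that carries the ring oxygen? That carbon is C1, and it bears a methyl group in both members. Its other group is propyl in one and pentafluorophenyl in the other. Next to C1 stands the methylene carbon C6, and beside C6 stands the carbonyl carbon C7, which is bonded to O2. Which bonds must change? C1-O2 breaks and C6-C7 breaks, C6-C1 rises to a double bond, and O2-C7 rises to a double bond, giving an alkene and carbon dioxide. You can see that the one change sits directly on C1, an atom that loses a bond.

From these structures the forecaster reasoned that O2 would leave C1 ahead of the C6-C7 break and that C1 would become electron poor. It reasoned that alkyl groups on C1 would feed electron density into that carbon. It thought that the pentafluorophenyl ring would pull density away from C1 through its five fluorines. The forecaster expected the propyl member to have the lower barrier, and it guessed a size for the gap as well.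

Barriers are counted from the reactant at its lowest located minimum; unless something else is named they are given in electronic energy, in the gas phase, at ωB97M-V/def2-TZVP//B3LYP-D3(BJ)/def2-SVP. On the order of the two members, the blind forecast that the propyl member would have the lower barrier holds: the barrier in electronic energy above the reactant at its lowest located minimum at ωB97M-V/def2-TZVP//B3LYP-D3(BJ)/def2-SVP in the gas phase for the pentafluorophenyl member, 40.5 kcal/mol, is higher than that for the propyl member, 38.0 kcal/mol. Put as one difference between the two rings, the barrier in electronic energy above the reactant at its lowest located minimum at ωB97M-V/def2-TZVP//B3LYP-D3(BJ)/def2-SVP in the gas phase of the pentafluorophenyl member lies 2.5 kcal/mol above that of the propyl member. As for the size of that gap, the blind forecast of 3.0 kcal/mol for the gap by which the propyl member would lie below the other, both barriers taken in electronic energy above the reactant at its lowest located minimum at ωB97M-V/def2-TZVP//B3LYP-D3(BJ)/def2-SVP in the gas phase, came out 0.5 kcal/mol too large, which counts as a hit.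

Now go to each member's transition state, and take the bonds one at a time. You will meet bond orders and charges here, and bond orders are Wiberg bond orders in the IAO basis and charges are IAO charges, at B3LYP-D3(BJ)/def2-SVP. The changed group stands on C1, and the bond at C1 that breaks is C1-O2. How does it compare with the other breaking bond, C6-C7? C1-O2 is further along than C6-C7 at the transition state of the propyl member. And the second ring? At the transition state of the pentafluorophenyl member, C6-C7 is less advanced than C1-O2. Where on the path does the saddle point stand? The transition state is central in both members.

What charge sits on C1, the atom that carries the changed group? The charge on C1 at the transition state of the pentafluorophenyl member, 0.24 e, is more negative than that at the transition state of the propyl member, 0.28 e. And the remaining atoms and the evenness of the bond changes? The two members are about the same in the mean share of their change in bond order that the two breaking bonds have made, the charge on C6, the charge on O2, the charge on C7 and the synchronicity, all at the transition state.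

Where does the step end? Each ring gives its alkene and carbon dioxide. The reaction energy in electronic energy between the separate, relaxed molecules of the two sides at ωB97M-V/def2-TZVP//B3LYP-D3(BJ)/def2-SVP in the gas phase for the pentafluorophenyl member, -9.6 kcal/mol, is lower than that for the propyl member, -5.1 kcal/mol.

What do the two barriers look like at the level used for the geometries? The barrier in electronic energy above the reactant at its lowest located minimum at B3LYP-D3(BJ)/def2-SVP in the gas phase for the propyl member, 33.5 kcal/mol, and that for the pentafluorophenyl member, 33.6 kcal/mol, are about the same.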